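A: On the substrate side of `Cc1cccc(c1)/C=C/C(=O)/[CH:1]=[CH:2]/[C@@H]1C(CCC=C1C)(C)C.[cH:9]1[cH:4]o[cH:8][cH:6]1>>C1(C)=CCCC([C@H]1[C@H:2]1[C@H:1](C(=O)/C=C/c2cccc(c2)C)[C@@H:4]2[CH:9]=[CH:6][C@H:8]1O2)(C)C`, C1 carries the ketone carbonyl and C2 carries a ring with three methyl groups. The carbonyl carbon also bears a second alkene, which ends in a methyl-substituted aryl ring. In the furan, C4 and C8 flank the ring oxygen, and C6 and C9 lie between them.

B: Which bonds change?

A: C2-C8 and C1-C4 form. C2-C1 falls to a single bond, and C6-C9 rises to a double bond. In the product, the oxygen bridges C4 and C8. The reaction is a Diels-Alder reaction.

B: What would one anticipate from the structures?

A: The forecaster saw the structures, the changing bonds, the method and the questions, but no number. The forecaster reasoned that furan would be a poor diene because it would have to give up ring stabilisation. It judged that one acceptor group on the alkene should help only moderately. It thought the ring on C2 should raise the barrier. The forecaster argued that dispersion contact between the partners should lower the electronic energy of the transition state.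

B: And the shape of that transition state?

A: The forecaster reasoned that the ketone would make C2 the electrophilic end of the alkene. It expected C8 to attack there first. C2-C8 should therefore be the shorter forming bond and C1-C4 the longer one.

B: What does the calculation say about those two bonds?

A: The optimised structure has 1.92 Å for C2-C8 and 2.37 Å for C1-C4 in the transition structure. The forecast of 2.10 Å for C2-C8 is 0.18 Å longer than the calculated value. On the second bond, the forecast of 2.40 Å for C1-C4 is 0.03 Å longer than the calculated value. Beside these stand C2-C8 at 1.56 Å at the path's end and C1-C4 at 1.57 Å at the path's product end. GFN2-xTB gave charges and Wiberg bond orders. The saddle point shows a C2-C8 bond order of 0.49 in the transition state and a C1-C4 bond order of 0.24.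

B: And the bonds of the two reacting pi systems?

A: The alkene of the substrate shows a C2-C1 bond order of 1.38. The furan ring shows a C8-C6 bond order of 1.26, a C6-C9 bond order of 1.54 and a C9-C4 bond order of 1.36.

B: Which partner gives electrons?

A: The furan has given up electron density at the transition state, and the substrate has taken up electron density at the saddle point.

B: How high is the barrier?

A: Numbers mean gas-phase electronic energy, measured from the separated molecules. OrbMol v2 (a neural network potential) gave both geometries and energies. The potential imitates ωB97M-V with def2-TZVPD. Geometries and energies both include a correction from a small network trained on similar steps at the potential's target DFT level. The calculation arrives at a barrier that comes to 22.5 kcal/mol. The blind forecast of 18.0 kcal/mol for the barrier lies 4.5 kcal/mol under the calculated value. A single initial conformer underlies the barrier.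

B: Where does the step end?

A: The step has an energy of reaction of -7.9 kcal/mol, between the separate, relaxed molecules of both sides. The carbonyl group on the alkene lies under the diene (endo), and the other approach is not told here.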